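On the nitrile ylide `c1ccc([C:6]#[N+:8][CH2-:5])cc1`, a phenyl ring sits directly on C6, and the chain runs from C6 through N8 to the methylene end, C5. On the nitrile `COC[C:4]#[N:9]`, a methoxymethyl group sits on the nitrile carbon C4, and the nitrile nitrogen N9 is the end atom. These two molecules give the product `COC[C:4]1=[N:9][CH2:5][N:8]=[C:6]1c1ccccc1`. The step drawn here, read from left to right, is a 1,3-dipolar cycloaddition of a nitrile ylide to a nitrile.

As drawn, the ylide carries a formal plus charge on N8 and a formal minus charge on C5, which also bears two hydrogens. C6 and N8 are joined by a triple bond. Two bonds form in the step: C6-C4 joins the carbon bearing the phenyl ring to the nitrile carbon, and C5-N9 joins the methylene end to the nitrile nitrogen. No bond is gone outright. The triple bond C4-N9 of the nitrile is drawn as a double bond in the product, and the triple bond between C6 and N8 is likewise drawn as a double bond there. The product holds a five-membered ring of three carbons and two nitrogens, with no formal charge on any atom. In that ring, C5 is a methylene between N8 and N9, and the carbons bearing the phenyl ring and the methoxymethyl group are neighbours.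

The comparison is of electronic energies in the gas phase; a reaction energy is the difference between the separate, relaxed molecules of the two sides; the two levels differ in how the energy is computed, not in the structures: the geometries are those of B3LYP-D3(BJ)/def2-SVP. The reaction energy of this step is -64.4 kcal/mol at B3LYP-D3(BJ)/def2-SVP, -66.2 kcal/mol at ωB97M-V/def2-TZVP, a shift of -1.8 kcal/mol. For this class (39 counted steps), shifts run from -3.7 kcal/mol to -2.3 kcal/mol in eight cases of ten, with a median of -2.9 kcal/mol; this step, one of those counted, lies over that span. As to a further step of the class, take 2.9 kcal/mol off the value at B3LYP-D3(BJ)/def2-SVP, and the result estimates that step's reaction energy at ωB97M-V/def2-TZVP; 0.8 kcal/mol is the margin (how far that span reaches from its median); such a margin covers the move from one level to the other and says nothing of the error left at the second. Worked on this step, -64.4 kcal/mol less 2.9 kcal/mol makes -67.3 kcal/mol, against -66.2 kcal/mol at ωB97M-V/def2-TZVP, 1.1 kcal/mol away, outside the margin.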